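In `C[C:1](=[O:7])/[CH:8]=[CH:9]\[O:2][SiH2:4]c1c(F)c(F)c(F)c(F)c1F>>C/[C:1]([O:7][SiH2:4]c1c(F)c(F)c(F)c(F)c1F)=[CH:8]/[CH:9]=[O:2]`, the bond to be made is O7-Si4 and the bond to be broken is O2-Si4. The step drawn here, read from left to right, is a 1,5-shift of a silyl group between the two oxygens of a silyl enol ether of a 1,3-dicarbonyl compound. The reactant is built on the C8-C9 double bond. C8 bears one hydrogen and the acetyl carbon C1, which holds a methyl group and a double bond to O7. C9 bears one hydrogen and O2, and O2 is singly bonded to Si4. As drawn, C1 and O2 stand cis across C8-C9. Si4 carries two hydrogens and a pentafluorophenyl group, a six-membered carbon ring in which the five carbons unattached to silicon each hold a fluorine. These substituents on Si4 stay in place through the step, as does the methyl group on C1. The five atoms O7, C1, C8, C9 and O2 remain linked in that sequence in reactant and product, which are isomers. Along this chain, four bonds change their drawn order. O7-C1 drops to a single bond, and C1-C8 rises to a double bond. C8-C9 drops to a single bond, and C9-O2 rises to a double bond. New in the product is the silyl group on O7 and an aldehyde at C9: C1 now bears the methyl group, O7 and the double bond to C8, and C9 bears one hydrogen and the double bond to O2. As drawn, O7 and C9 stand cis across C1-C8. Gas phase, electronic energies, barriers from the reactant at its lowest located minimum; the geometries come from B3LYP-D3(BJ)/def2-SVP. 4.1 kcal/mol at B3LYP/def2-SVP, 4.2 kcal/mol at B3LYP-D3(BJ)/def2-SVP: this step's barrier moves by +0.1 kcal/mol between the two. Among the 96 steps of its class computed alike the median move is -0.3 kcal/mol; between -0.8 kcal/mol and +0.4 kcal/mol lie eight of ten: this step lies inside that span. A small median move, -0.3 kcal/mol: what counts on a next step of this class computed alike is the allowance, 0.7 kcal/mol around the barrier at B3LYP/def2-SVP with the median added: it held in eight of ten or more of these steps. For this step the sum is 3.8 kcal/mol and the barrier at B3LYP-D3(BJ)/def2-SVP 4.2 kcal/mol: 0.4 kcal/mol apart, within the allowance; taken as it is, the barrier at B3LYP/def2-SVP misses that at B3LYP-D3(BJ)/def2-SVP by 0.1 kcal/mol; this step is itself among the 96 steps counted.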